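I take the groups beside the metal first, and here is the step: `O=C(O)c1ccn(-c2cc3c(=O)n(O)c(=O)[nH]c3c[c:3]2[Br:4])c1.[Cu:2]<-1(<-[n]2c(cc(cc2)C(C)(C)C)-c2cc(cc[n]21)C(C)(C)C)[O:1]C>>[Cu:2]<-1(<-[n]2ccc(cc2-c2cc(cc[n]21)C(C)(C)C)C(C)(C)C)([c:3]1c(cc2c(c1)[nH]c(n(c2=O)O)=O)-n1cc(cc1)C(O)=O)([O:1]C)[Br:4]`. In the starting complex Cu2 holds di-tert-butylbipyridine and methoxide. An arrow in the drawing is a bond whose two electrons come from the ligand. Both ring nitrogens hold Cu2 that way, and O1 is the methoxy oxygen. The tert-butyl groups stand para to those nitrogens, away from the metal. The neural network potential OrbMol v2 provided both geometries and energies. Now the other partner. Br4 sits on C3, a carbon of a benzene ring. The neighbouring ring carbon holds a pyrrole through its nitrogen, and that pyrrole carries a carboxylic acid. A fused six-membered ring carries carbonyls and a hydroxy group on nitrogen. As drawn, Cu2-C3 and Cu2-Br4 form, and C3-Br4 breaks. The product drawing keeps the bipyridine and the methoxy group on Cu2, and the acid and hydroxy groups stay as they are. The change drawn is an oxidative addition of an aryl halide to a neutral copper complex. Which spin does the complex carry? The complex was taken as a singlet throughout. This is a single step of the cycle, from a complex taken as already formed. How do the partners lie at the start? At the start the two drawn molecules form a single complex. At the start the aryl halide lies beside the complex and is not bound to Cu2, so the barrier holds its whole approach. OrbMol v2 stands in for ωB97M-V in def2-TZVPD. Then the shape, point by point. How far does C3-Br4 stretch? C3-Br4 is 1.89 Å before the step, 2.12 Å at the saddle and 2.87 Å after the step. What does the metal do meanwhile? Cu2-C3 is 2.06 Å at the saddle and 1.88 Å after the step. Cu2-Br4 runs from 2.39 Å at the transition state to 2.29 Å after the step. I watch the triangle of C3, Cu2 and Br4 open up. The angle C3-Cu2-Br4 moves from 56° in the transition state to 86° after the step. The methoxy group stays on the metal throughout. At the transition state Cu2-O1 is 1.92 Å, after the step 1.84 Å. At the transition state the angle O1-Cu2-C3 is 88°, after the step 86°. What does all this cost? Gas-phase electronic energy is meant, counted from the first minimum; electronic energies were corrected by a small network trained on similar steps at ωB97M-V/def2-TZVPD. I write down a 19.5 kcal/mol barrier. The barrier counts from one arrangement and conformer of the partners, and a lower one is not ruled out. The second minimum sits 8.1 kcal/mol above the first. I also note a barrier of 11.4 kcal/mol for the way back. The electronic energies hold no zero-point energy.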